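Looking at `[CH3:4][OH:8].COC(OC)[CH:5]=[O:3]>>[CH2:4]=[O:8].COC(OC)[CH2:5][OH:3]`, the forecaster pictured both hydrogens moving in one event through a cyclic arrangement of O8, H8, O3, C5, H4 and C4. As drawn, from left to right, this step is an uncatalysed transfer of two hydrogens from an alcohol to a carbonyl group. Partner A is `[CH3:4][OH:8]`, which bears H8, C4, O8 and H4, and partner B is `COC([CH:5]=[O:3])OC`, which bears O3 and C5. Partner A carries C4 bonded to O8 and H4, and partner B carries C5 double-bonded to O3 and bonded to a carbon with two methoxy groups. On the product side the former H4 sits on C5 and the former H8 sits on O3. So H4-C5 and H8-O3 form, H4-C4 and O8-H8 break, C4-O8 rises to a double bond and C5-O3 drops to a single bond.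

The forecaster reasoned that the two methoxy groups would pull electron density inductively and make C5 a somewhat better acceptor of H4 than an ordinary alkyl aldehyde carbon. That should lower the barrier a little relative to a plain aldehyde partner. The forecaster still expected a high-energy event with no Lewis acid or base to polarize the partners. The forecaster also reasoned that bringing two molecules into a tight cyclic arrangement would cost translational and rotational entropy, which would add to the free-energy barrier. The forecaster inferred a value for the barrier from these costs. The forecaster thought the exchange of a substituted aldehyde for formaldehyde would be slightly uphill because formaldehyde would be the least stabilized carbonyl. The hydroxyl gained at the acetal-bearing carbon should roughly compensate, so the step should be close to thermoneutral and only mildly endergonic. That balance should give a central transition state with H4 roughly midway between C4 and C5. The forecaster expected specific lengths there for the stretched H4-C4 and the forming H8-O3.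

Now the calculation. For all the energies that come next, unless the sentence names something else, read every energy as free energy (harmonic, 1 atm) at ωB97M-V/def2-TZVP on geometries from B3LYP-D3(BJ)/def2-SVP in the gas phase and every barrier as measured from the separated molecules. The overall balance of the step is a reaction energy that comes to 0.9 kcal/mol in free energy (harmonic, 1 atm) between the separate, relaxed molecules of the two sides at ωB97M-V/def2-TZVP//B3LYP-D3(BJ)/def2-SVP in the gas phase. The climb to the saddle point can be taken apart by partner. The electronic distortion energy of partner A at B3LYP-D3(BJ)/def2-SVP in the gas phase, 47.0 kcal/mol, is larger than that of partner B, 13.9 kcal/mol. The 47.0 kcal/mol of electronic energy to distort partner A, the 13.9 kcal/mol of electronic energy to distort partner B and the electronic interaction energy of -42.9 kcal/mol between them add up to the barrier of 18.0 kcal/mol in electronic energy above the separated molecules at B3LYP-D3(BJ)/def2-SVP in the gas phase. The climb as a whole comes out as a 37.0 kcal/mol barrier in free energy (harmonic, 1 atm) above the separated molecules at ωB97M-V/def2-TZVP//B3LYP-D3(BJ)/def2-SVP in the gas phase. The blind forecast of 43.0 kcal/mol for the barrier in free energy (harmonic, 1 atm) above the separated molecules at ωB97M-V/def2-TZVP//B3LYP-D3(BJ)/def2-SVP in the gas phase lies 6.0 kcal/mol over the calculated value.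

The geometry of the saddle point comes next, beginning on the forming side. The product end of the path has H8-O3 at 0.97 Å at the product end of the path, and the optimised saddle point has H8-O3 at 1.19 Å at the transition state. The forecast of 1.15 Å for H8-O3 is 0.04 Å shorter than the calculated value and counts as a hit. On the breaking side, the path starts from H4-C4 at 1.11 Å at the reactant end of the path and reaches H4-C4 at 1.35 Å at the transition state. The forecast of 1.40 Å for H4-C4 is 0.05 Å longer than the calculated value and counts as a hit. The other two bonds of the cycle stand at H4-C5 at 1.33 Å and O8-H8 at 1.19 Å.

How far have the bonds come at this point? By bond order is meant the Wiberg bond order in the IAO basis, by charge the IAO charge, at B3LYP-D3(BJ)/def2-SVP. For the pair that form, the bond order of H4-C5 at the transition state, 0.47, and that of H8-O3, 0.43, are about the same. For the pair that break, the bond order of H4-C4 at the transition state, 0.46, and that of O8-H8, 0.44, are about the same. The two carbon-oxygen bonds show C4-O8 with a bond order of 1.34 at the transition state and C5-O3 with a bond order of 1.31. The four forming and breaking bonds have made 50% of their change in bond order on average, and the structure has a synchronicity of 0.99 at the transition state. The blind forecast that the transition state would be central holds: the saddle point is central.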